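In `c1ccc([C:1]#[N+:4][CH2-:9])cc1` a phenyl ring sits directly on C1, the carbon at one end of a carbon-nitrogen triple bond. The nitrogen, N4, carries a formal plus charge, and next to it stands C9, a methylene end with two hydrogens and a formal minus charge. In `Clc1cccc([C:7]#[CH:2])c1` a chlorophenyl ring, its chlorine meta to the alkyne, sits on C7, and the other alkyne carbon, C2, is the terminal one and carries one hydrogen. On the product side stands one neutral molecule, `Clc1cccc([C:7]2=[CH:2][CH2:9][N:4]=[C:1]2c2ccccc2)c1`, which holds every atom of both reactants, with no by-product drawn.

The step drawn here, read from left to right, is a 1,3-dipolar cycloaddition of a nitrile ylide to an alkyne.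

Two bonds are new on the product side. C1-C7 forms between the phenyl-bearing carbon of the ylide and the chlorophenyl-bearing carbon of the alkyne. C9-C2 forms between the methylene end of the ylide and the terminal alkyne carbon. No link between two atoms is gone altogether. C7-C2, a triple bond in the alkyne, drops to a double bond, and the carbon-nitrogen triple bond of the ylide is drawn as a double bond in the product. Both formal charges have disappeared from the drawing. The new ring has five atoms, running C1, C7, C2, C9, N4 and back to C1, with nitrogen as its one atom other than carbon. The two aromatic substituents stand on neighbouring ring carbons, and C9 is the one ring carbon with no double bond, a methylene between N4 and C2.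

The two levels differ in how the energy is computed, not in the structures: the geometries are those of B3LYP-D3(BJ)/def2-SVP; a reaction energy is the difference between the separate, relaxed molecules of the two sides; electronic energies in the gas phase are used throughout. The reaction energy of this step is -91.5 kcal/mol at B3LYP-D3(BJ)/def2-SVP, -86.1 kcal/mol at B3LYP-D3(BJ)/def2-TZVP; the shift is +5.4 kcal/mol. In this class, with 296 steps counted, the median shift is +5.6 kcal/mol, with eight of ten between +5.1 kcal/mol and +6.4 kcal/mol; this step is among those counted and lies inside that span. As to a further step of the class, the reaction energy at B3LYP-D3(BJ)/def2-TZVP is estimated as the one at B3LYP-D3(BJ)/def2-SVP plus 5.6 kcal/mol, usually to within 0.8 kcal/mol, as far as that span reaches from the median; that margin is on the change of level alone. Worked on this step, -91.5 kcal/mol plus 5.6 kcal/mol makes -85.9 kcal/mol; at B3LYP-D3(BJ)/def2-TZVP the calculation gives -86.1 kcal/mol, a gap of 0.2 kcal/mol, inside the margin.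

How often such an estimate holds was counted on some computed cases of the class; for further cases it may hold less often.

On the same geometries the more reliable ωB97M-V/def2-TZVP gives this step a reaction energy of -95.5 kcal/mol.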